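`C[C:8](=N)[CH3:5].N[NH:4]N`

Let us start from what is drawn. The imine partner `C[C:8](=N)[CH3:5]` is common to both reactions. C8 carries the imine nitrogen and two methyl groups, one of which is C5. The other partner brings N4, which bears H4 and an amino group in both cases. What varies is the third group on N4: a second amino group in `N[NH:4]N`, a methyl group in `C[NH:4]N`. The change therefore sits directly on a reacting atom, the one that gives up H4 and takes on C8. The amino case reads `C[C:8](=N)[CH3:5].N[NH:4]N>>[H]/N=[C:8](/C)[N:4](N)N.[CH4:5]`. Two bonds form and two break, and the reacting atoms form a ring of four atoms at the transition state.

What would one anticipate from the structures alone? The forecaster reasoned that a methyl group on N4 would push electron density toward the lone pair and help the bond to C8. It thought a second amino group would pull inductively and weaken N4 as a nucleophile, although it should make H4 easier to give away. The forecaster judged the carbon-nitrogen bond to be the harder part of the exchange, and it expected the methyl member to have the lower barrier. It reasoned that lone-pair repulsion among three adjacent nitrogens would offset part of the handicap, so that the gap should stay small.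

Before any energy we fix the convention: what follows is electronic energy at ωB97M-V/def2-TZVP on geometries from B3LYP-D3(BJ)/def2-SVP in the gas phase wherever nothing else is named, with each barrier counted from the complex of the two partners. On which member comes out where, the blind forecast that the methyl member would have the lower barrier holds: the barrier in electronic energy above the complex of the two partners at ωB97M-V/def2-TZVP//B3LYP-D3(BJ)/def2-SVP in the gas phase for the methyl member, 74.4 kcal/mol, is lower than that for the amino member, 79.6 kcal/mol. The size of the gap is next: the blind forecast of 2.0 kcal/mol for the gap by which the methyl member would lie below the other, both barriers taken in electronic energy above the complex of the two partners at ωB97M-V/def2-TZVP//B3LYP-D3(BJ)/def2-SVP in the gas phase, came out 3.2 kcal/mol too small. Stated directly, the barrier in electronic energy above the complex of the two partners at ωB97M-V/def2-TZVP//B3LYP-D3(BJ)/def2-SVP in the gas phase of the amino member lies 5.2 kcal/mol above that of the methyl member.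

Now we walk round the ring, and for that by bond order is meant the Wiberg bond order in the IAO basis, by charge the IAO charge, at B3LYP-D3(BJ)/def2-SVP. We begin with the bond that N4 makes. N4-C8 at the transition state of the methyl member, 1.59 Å, and C8-N4 at the transition state of the amino member, 1.59 Å, are about the same. Next to it is the bond to the departing methyl group: C5-C8 at the transition state of the methyl member, 2.32 Å, and that bond at the transition state of the amino member, 2.31 Å, are about the same. Within the amino member, at the transition state of the amino member, C5-C8 and C8-N4 are about equally far along, and at the transition state of the methyl member, C5-C8 and N4-C8 are about equally far along. Then the hydrogen. N4-H4 at the transition state of the methyl member, 1.08 Å, and that bond at the transition state of the amino member, 1.09 Å, are about the same, whereas H4-C5 at the transition state of the methyl member, 1.85 Å, is longer than C5-H4 at the transition state of the amino member, 1.80 Å. In the calculation at the transition state of the amino member, C8-N4 is further along than N4-H4, and at the transition state of the methyl member, N4-C8 is further along than N4-H4.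

Next the charges, starting at the substituted atom: the charge on N4 at the transition state of the methyl member, -0.03 e, is more negative than that at the transition state of the amino member, 0.04 e. On the leaving carbon, the charge on C5 at the transition state of the methyl member, -0.76 e, and that at the transition state of the amino member, -0.76 e, are about the same. As for the place of the saddle point on the path, the transition state is central in both members. Finally, where the step ends: the reaction energy in electronic energy between the minima at the two ends of the path at ωB97M-V/def2-TZVP//B3LYP-D3(BJ)/def2-SVP in the gas phase for the amino member, -6.4 kcal/mol, is higher than that for the methyl member, -8.8 kcal/mol.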